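Which bonds change in `O=[S@@:8](c1ccoc1)[O:5][CH2:3][C:4]#[CH:7]>>O=[S@:8](c1ccoc1)([CH:7]=[C:4]=[CH2:3])=[O:5]`, and what margin does a further step of its class need? The bond C7-S8 has to be made and the bond C3-O5 has to be broken. The step drawn here, read from left to right, is a [2,3] rearrangement of a propargyl sulfinate to an allenyl sulfone.

On the left stands the propargyl sulfinate. S8 carries a doubly bonded oxygen, a furan ring attached through its beta carbon, and the singly bonded O5, and O5 links S8 to the methylene carbon C3. C3 is bonded to C4, and C4 is joined by a triple bond to the terminal carbon C7, which bears one hydrogen. On the right stands the allenyl sulfone. S8 carries two doubly bonded oxygens, one of them O5, along with the furan ring and C7. The chain is an allene with C4 at its centre, C3 as its methylene end and C7 as the end bonded to S8. C4 bears no hydrogen on either side. The new bond C7-S8 gives S8 a fourth bonded partner, and O5 ends up bonded to S8 alone. O5-S8 rises to a double bond. C4-C3 rises to a double bond. C7-C4 is drawn triple on the left and double on the right.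

Both levels are run on one set of geometries, from B3LYP-D3(BJ)/def2-SVP; a reaction energy is the difference between the reactant and the product, each at its lowest located minimum; the comparison is of electronic energies in the gas phase. The reaction energy of this step is -12.1 kcal/mol at M06-2X/def2-TZVP, -14.9 kcal/mol at ωB97M-V/def2-TZVP: a shift of -2.8 kcal/mol. In this class, with 78 steps counted, the same change of level shifts the reaction energy by -3.1 kcal/mol in the median, by -3.6 kcal/mol to -2.5 kcal/mol in eight of ten; among those counted, this step lies inside that span. For a further step in this class, its reaction energy at M06-2X/def2-TZVP less 3.1 kcal/mol stands for the one at ωB97M-V/def2-TZVP; the margin is 0.6 kcal/mol, as far as that span reaches from the median; what the margin covers is the shift's spread among the counted steps, not the error of either level. Applied to this step, the rule turns -12.1 kcal/mol into -15.2 kcal/mol (less 3.1 kcal/mol); at ωB97M-V/def2-TZVP the calculation gives -14.9 kcal/mol, a gap of 0.3 kcal/mol, inside the margin.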